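`CC[S:2][O:9][CH2:6][C:1]#[C:7]C1OCCO1`

An ethyl group sits on S2 and a dioxolane ring on C7 in the structures as drawn: `CC[S:2][O:9][CH2:6][C:1]#[C:7]C1OCCO1>>CC[S@@:2](=[O:9])[C:7](C1OCCO1)=[C:1]=[CH2:6]`. The step drawn here, read from left to right, is a [2,3]-sigmatropic rearrangement of a propargylic sulfenate to an allenyl sulfoxide. The reactant, `CC[S:2][O:9][CH2:6][C:1]#[C:7]C1OCCO1`, has a divalent sulfur, S2, bonded to the ethyl group and to O9. O9 is bonded in turn to the methylene carbon C6, and C6 to the alkyne carbon C1. C1 is triply bonded to C7, and C7 carries the dioxolane ring through the ring carbon that lies between the two ring oxygens. That ring has five atoms, three carbons and two oxygens. The product, `[CH2:6]=[C:1]=[C:7](C1OCCO1)[S@:2](=[O:9])CC`, is an allene with C1 as its central carbon, C6 as a methylene end and C7 at the other end. C7 bears the dioxolane ring and a sulfinyl group, in which S2 holds the ethyl group and a doubly bonded O9. The sulfur of the product is drawn as a stereocentre of defined configuration. On the product side, C7-S2 is a new bond and C6-O9 is gone. O9-S2 rises to a double bond, and C1-C6 rises to a double bond. C7-C1, triple in the reactant, is a double bond in the product. Each reaction energy is taken between the reactant and the product, each at its lowest located minimum; all energies are electronic energies in the gas phase; one set of geometries, optimised at B3LYP-D3(BJ)/def2-SVP, serves both levels. At M06-2X/def2-TZVP this step's reaction energy is -3.9 kcal/mol; at ωB97M-V/def2-TZVP it is -7.0 kcal/mol: the reaction energy shifts by -3.1 kcal/mol. Among the 138 steps counted for this class, the median shift is -2.6 kcal/mol and eight of ten fall between -3.4 kcal/mol and -1.9 kcal/mol; this step is not among those counted; it lies inside that span. Given a further step of the class, its reaction energy at M06-2X/def2-TZVP less 2.6 kcal/mol stands for the one at ωB97M-V/def2-TZVP, allowing 0.8 kcal/mol, as far as that span reaches from the median; the margin is on the shift between the two levels alone, not on how accurate either level is. Worked on this step, -3.9 kcal/mol less 2.6 kcal/mol makes -6.5 kcal/mol; the calculation at ωB97M-V/def2-TZVP has -7.0 kcal/mol, 0.5 kcal/mol away, inside the margin; the rule aside, 3.1 kcal/mol separates the value at M06-2X/def2-TZVP from the value at ωB97M-V/def2-TZVP.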